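`[CH:4]#[N+:3][CH2-:5].CC(C)(C)[C:7]#[CH:6]>>CC(C)(C)[C:7]1=[CH:6][CH2:5][N:3]=[CH:4]1`

`[CH:4]#[N+:3][CH2-:5].O=[N+]([O-])c1ccc([C:7]#[CH:6])cc1>>O=[N+]([O-])c1ccc([C:7]2=[CH:6][CH2:5][N:3]=[CH:4]2)cc1`

Taken from left to right as drawn, each of the two reactions is a 1,3-dipolar cycloaddition of a nitrile ylide to an alkyne.

The tert-butyl member carries a tert-butyl group on C7 where the 4-nitrophenyl member carries a 4-nitrophenyl group, and that is the single change between the two structures. The left-hand side of each reaction holds two molecules. One is the same nitrile ylide in both members: C4, bearing one hydrogen, is triply bonded to N3, which has a formal positive charge, and N3 is bonded to the methylene carbon C5, which has a formal negative charge. The other is a terminal alkyne, with a triple bond between C6, bearing one hydrogen, and C7. The right-hand side of each reaction holds one molecule with a five-membered ring. That ring runs through C7, C6, C5, N3 and C4, and the formal charges on N3 and C5 are gone. Two bonds form, the same in both members: C4-C7 and C5-C6. The triple bond C7-C6 is gone, and a double bond joins those atoms on the right-hand side. The triple bond from C4 to N3 is gone as well, and these atoms are doubly bonded there. The changed group stands on C7 on both sides, directly on an atom whose bonds change; in the 4-nitrophenyl member the nitro group stands para to C7 on the benzene ring.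

Lower means further towards the negative; at 1.0 kcal/mol or less apart, two reaction energies are too close to call; at neither level is a structure relaxed again: reactants and products stand as optimised at B3LYP-D3(BJ)/def2-SVP; right-hand side less left-hand side, taken between the separate, relaxed molecules of the two sides: that is either member's reaction energy; neither the kind of energy nor the medium changes: each number is an electronic reaction energy in the gas phase. Taken at B3LYP/def2-SVP, the reaction energy is -85.4 kcal/mol in the tert-butyl member's case and -86.5 kcal/mol in the 4-nitrophenyl member's, so that the 4-nitrophenyl member lies 1.1 kcal/mol lower. For the reaction energy at B3LYP-D3(BJ)/def2-SVP the calculation returns -91.8 kcal/mol for the tert-butyl member and -92.3 kcal/mol for the 4-nitrophenyl member; with a difference of 0.5 kcal/mol no lower member is named. The difference, the 4-nitrophenyl member's reaction energy less the tert-butyl member's, is itself a reaction energy: that of a formal exchange, the 4-nitrophenyl member's reaction run forwards and the tert-butyl member's run backwards. As the level changes, the tert-butyl member's reaction energy shifts by -6.4 kcal/mol, the 4-nitrophenyl member's by -5.8 kcal/mol; with its sign, the difference is -1.1 kcal/mol before and -0.5 kcal/mol after the change, 0.6 kcal/mol apart. For this class the count runs over 330 pairs, which draw on 305 reactions: signs aside, the median is 7.0 kcal/mol for a reaction energy's shift and 0.7 kcal/mol for a difference's change, and 1.4 kcal/mol bounds the change in eight pairs out of ten; a lower member can be named at B3LYP/def2-SVP in 218 pairs: at B3LYP-D3(BJ)/def2-SVP the same member is lower in 161, the other in 1, and the call is too close in 56; this pair was itself counted for the class. In the case of one more pair from this class, the difference at B3LYP/def2-SVP is kept as the estimate at B3LYP-D3(BJ)/def2-SVP, with 1.4 kcal/mol either way covering eight cases out of ten; of the 218 ranked pairs the ranking survives in 161; for a single reaction energy the median shift is 7.0 kcal/mol: at least twice a difference's 0.7 kcal/mol; the accuracy of either level is not what these counts test. Carried over unchanged, this pair's difference would be off by 0.6 kcal/mol, within the 1.4 kcal/mol allowed; at B3LYP/def2-SVP the lower reaction energy belongs to the 4-nitrophenyl member; at B3LYP-D3(BJ)/def2-SVP the call is too close.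

How often such an estimate holds was counted on some computed cases of the class; for further cases it may hold less often.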